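At the reactant end of the path nothing has moved yet, and the molecule is simply `O=[N+]([O-])[c:6]1[c:9]([O:10][CH2:2][CH:7]=[CH2:5])cc[cH:1][cH:3]1`: a benzene ring that carries an allyloxy group on C9 and a nitro group on the neighbouring carbon, C6. The allyl chain runs from O10 through the methylene C2 and the middle carbon C7 to the terminal carbon C5. The product is `O=[N+]([O-])[C@:6]1([CH2:5][CH:7]=[CH2:2])[C:9](=[O:10])C=C[CH:1]=[CH:3]1`, a cyclohexadienone in which C6 holds both the nitro group and the allyl chain.

Comparing the two drawings tells which bonds have to change. C6-C5 forms, and this is the one new bond. O10-C2 breaks, and the allyl chain leaves the oxygen. C9-O10 rises to a double bond and becomes the ketone. In the chain, C2-C7 rises to a double bond while C7-C5 drops to a single bond, so the alkene moves from one end of the chain to the other. The atoms O10, C2, C7, C5, C6 and C9 make up the six-membered ring of the transition state, and its shape is a chair. C1-C3 also changes, and it lies outside that ring, in the carbocycle.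

Three things are open. Do the breaking and the forming bond change together, or one after the other? Where on the path does the top of the hill lie? And how high is it?

To talk about how much of a bond is there, a yardstick is needed: charges are IAO charges and bond orders are Wiberg bond orders in the IAO basis. For the energies, barriers are counted from the minimum at the reactant end of the path; unless something else is named they are given in electronic energy, in the gas phase, at B3LYP-D3(BJ)/def2-SVP.

Now walk along the path. The pair to watch on the way up is the ether bond at the methylene carbon and the gap between the chain end and the nitro-bearing carbon. On the reactant side of the hill, 26% into the stretch of the path in which the bonds change, the electronic energy at B3LYP-D3(BJ)/def2-SVP in the gas phase stands at 24.8 kcal/mol above the minimum at the reactant end of the path; C6-C5 is 2.46 Å long (bond order 0.12), O10-C2 is 1.88 Å long (0.56).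

Next comes the summit itself. How far along does it lie? In the calculation, the transition state comes at 53% of the stretch of the path in which the bonds change. Its height on this path is a barrier in electronic energy above the minimum at the reactant end of the path at B3LYP-D3(BJ)/def2-SVP in the gas phase that comes to 31.2 kcal/mol. A single-point energy on the same geometries yields a barrier in electronic energy above the minimum at the reactant end of the path at ωB97M-V/def2-TZVP//B3LYP-D3(BJ)/def2-SVP in the gas phase that comes to 37.5 kcal/mol.

Beyond the top, the same pair of bonds deserves another look, this time on the side that leads to the dienone. What is left of the link to oxygen there, and how much of the carbon-carbon link exists? On the product side, 75% into the stretch of the path in which the bonds change, the electronic energy at B3LYP-D3(BJ)/def2-SVP in the gas phase stands at 26.6 kcal/mol above the minimum at the reactant end of the path; C6-C5 is 1.89 Å long (bond order 0.67), O10-C2 is 2.39 Å long (0.09).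

That leaves the question of sequence for the two bonds that matter to anyone planning this rearrangement. The midpoints of the two changes can be located separately. For the breaking bond, O10-C2 is half changed at 34% of the stretch of the path in which the bonds change. For the forming bond, C6-C5 is half changed at 62% of that stretch. As for the sequence, along the path O10-C2 changes before C6-C5.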